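`Cc1ccc(/[N:2]=[CH:5]/[O:7][c:8]2ccccc2)cc1`

On the left of the reaction, the nitrogen N2 carries a benzene ring with a methyl group para to it, and the same nitrogen is doubly bonded to C5. C5 bears one hydrogen and a single bond to the oxygen O7, and O7 is in turn bonded to C8, a ring carbon of an unsubstituted phenyl group. The step as drawn is `Cc1ccc(/[N:2]=[CH:5]/[O:7][c:8]2ccccc2)cc1>>Cc1ccc([N:2]([CH:5]=[O:7])[c:8]2ccccc2)cc1`. Both sides are neutral and no atom enters or leaves, so the two structures are isomers. Reading the neighbours atom by atom locates the change. On the right, N2 holds three single bonds: one to the methyl-bearing ring, one to the phenyl group through C8, and one to C5. C5 keeps its hydrogen and is doubly bonded to O7, which makes it a formyl group on nitrogen, and the product is a tertiary amide. The phenyl group has left oxygen and stands on nitrogen. O7 and N2 are both bonded to C5, so the group passes between two atoms that flank one carbon. C8 exchanges an oxygen neighbour for a nitrogen neighbour, O7 goes from two neighbours to one, and N2 goes from two neighbours to three. C5 has the same three neighbours on both sides, the hydrogen, N2 and O7, and its double bond stands to nitrogen on the left and to oxygen on the right. The methyl-bearing ring stays on N2, and neither ring alters its own bonds as drawn. The atoms taking part are N2, C5, O7 and C8, and the question is how high the saddle point between the two structures lies.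

Energies are electronic, at B3LYP-D3(BJ)/def2-SVP; the barrier is counted from the minimum at the reactant end of the path; each number in a solvent rests on single points at the gas-phase geometries and is set against the gas phase; 0.5 kcal/mol or less counts as about the same. For this passage of the phenyl group from O7 to N2, the calculation gives a barrier of 44.5 kcal/mol in the gas phase. In the conductor-like model acetonitrile lowers the barrier by 2.2 kcal/mol and toluene lowers it by 1.2 kcal/mol. In SMD acetonitrile lowers the barrier by 2.5 kcal/mol and toluene lowers it by 1.3 kcal/mol. Which of the two continuum models is used, the conductor-like one or SMD, moves the barrier by no more than 0.5 kcal/mol for either solvent. Charges are IAO charges. The labelled atoms as drawn are the nitrogen N2, the hydrogen-bearing carbon C5, the oxygen O7 and the phenyl ring carbon C8; at them C8-N2 forms, C8-O7 breaks, O7-C5 rises to a double bond and C5-N2 drops to a single bond. Signs aside, the labelled atoms bear about as much charge at the transition state as at the reactant end of the path. In every 100 steps computed alike whose labelled atoms bear about as much charge, signs aside, at the transition state, acetonitrile in the conductor-like model lowers the barrier in 51, raises it in 16 and leaves it about the same in 33: this step belongs to the 51 with the lower barrier; in SMD acetonitrile lowers this step's barrier.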